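What the forecaster could see was a drawing and the bonds marked to change: `c1c(cccn1)[C@H]1[C@H](C[C@](C(=O)OC)(CCC(=O)OC)[N:2]1CCC[CH2:5][Br:3])S(C=C)(=O)=O>>c1cncc([C@H]2[C@@H](S(=O)(=O)C=C)C[C@@]([N+:2]32CCC[CH2:5]3)(CCC(=O)OC)C(=O)OC)c1.[Br-:3]`. In that drawing N2 is a ring nitrogen carrying a chain of four carbons, and C5 at the end of the chain bears Br3. N2-C5 forms and C5-Br3 breaks. The step is a displacement of bromide by an amine of the same chain, which closes a ring. What the forecaster could not see was any number: neither the height of the barrier nor the lengths of N2-C5 and C5-Br3 at the transition state.

The forecaster reasoned that in the gas phase the developing charges should find support only in their mutual attraction and in groups nearby; it expected this to push the barrier up. The forecaster expected the closing of a five-membered ring to be favourable. The forecaster judged N2 to be a poor nucleophile. It reasoned that the ester, pyridyl and sulfonyl groups would reduce the donor power of N2. A fourth bond at that nitrogen should add to the cost. The forecaster thought the departing bromide might gain some stabilisation from the electron-poor groups nearby. It expected a late transition state with much of the charge separation developed. The forecaster reasoned that C5-Br3 should therefore be stretched well beyond its normal length. It expected N2-C5 to be fairly short but clearly longer than a finished ammonium bond.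

What has to be known before a single figure is quoted? Its origin. The energies and structures are those of a neural network potential, OrbMol v2. Barriers count from the path's first minimum, in gas-phase electronic energy.

What does closing the ring cost? This step carries a reaction energy of 12.5 kcal/mol between the path's two minima, the products staying together as an ion pair. And how high is the climb? The calculation arrives at a barrier of 36.0 kcal/mol. The blind forecast of 28.0 kcal/mol for the barrier lay 8.0 kcal/mol too low. A single starting conformer underlies the barrier.

How far has each bond changed at the saddle point? Wiberg bond orders were computed with GFN2-xTB. The computed structure shows N2-C5 with a bond order of 0.38 at the saddle point and C5-Br3 with a bond order of 0.49.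

Next come the lengths, with C5-Br3, the bond that breaks. The optimised geometries have C5-Br3 of length 1.95 Å at the reactant end and a C5-Br3 distance of 2.59 Å at the transition state. The guess of 2.55 Å for C5-Br3 ended up 0.04 Å too short.

And N2-C5, the bond that forms? Here the computation finds an N2-C5 separation of 1.52 Å at the product end of the path and an N2-C5 distance of 1.97 Å at the transition state. The guess of 2.03 Å for N2-C5 turned out 0.06 Å too long. The potential stands in for ωB97M-V/def2-TZVPD. The reaction energy is uphill only because nothing solvates the ions in the gas phase: in a polar solvent such a ring closure runs downhill, to the ammonium salt.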